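`[N-:3]=[N+:7]=[O:1].COC(=O)[C:4]#[C:8]C(C)(C)C`

Bonds to make: O1-C4 and N3-C8, in `[N-:3]=[N+:7]=[O:1].COC(=O)[C:4]#[C:8]C(C)(C)C>>COC(=O)[c:4]1[o:1][n:7][n:3][c:8]1C(C)(C)C`. The step drawn here, read from left to right, is a 1,3-dipolar cycloaddition of nitrous oxide to an alkyne. Bonds to break outright: none, as every pair of atoms joined on the left is still joined on the right. The left side has two molecules. Nitrous oxide is a three-atom chain, with N7 in the middle, double bonds to N3 and O1, a formal positive charge on N7 and a formal negative charge on the terminal nitrogen N3. The alkyne has its triple bond between C4 and C8. C4 carries a methyl ester group, attached through the carbonyl carbon, and C8 carries a tert-butyl group, attached through the carbon that bears the three methyl groups. The right side has one molecule, a neutral five-membered ring of one oxygen, two nitrogens and two carbons, running O1, N7, N3, C8, C4 and back to O1. O1-N7 drops to a single bond. C4-C8, triple in the alkyne, is a ring bond on the right, and N7-N3 is a ring bond as well. Note to self: the oxygen end of the chain bonds to the ester-bearing carbon.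

One set of geometries, optimised at B3LYP-D3(BJ)/def2-SVP, serves both levels; electronic energies in the gas phase are used throughout; by reaction energy is meant the difference between the separate, relaxed molecules of the two sides. For this step the calculation gives a reaction energy of -44.5 kcal/mol at B3LYP-D3(BJ)/def2-SVP and of -36.9 kcal/mol at B3LYP-D3(BJ)/def2-TZVP: a shift of +7.6 kcal/mol. Within the class, over 56 counted steps, the shift has a median of +5.8 kcal/mol, eight of ten from +5.3 kcal/mol to +6.7 kcal/mol; this step is among those counted and lies over that span. On a further step of the class, the class's rule gives that step's reaction energy at B3LYP-D3(BJ)/def2-TZVP as the one at B3LYP-D3(BJ)/def2-SVP plus 5.8 kcal/mol, usually to within 0.9 kcal/mol, that span's farthest reach from its median; such a margin covers the move from one level to the other and says nothing of the error left at the second. On this step: -44.5 kcal/mol plus 5.8 kcal/mol gives -38.7 kcal/mol; the value computed at B3LYP-D3(BJ)/def2-TZVP is -36.9 kcal/mol, 1.8 kcal/mol away, outside the margin.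

How often such an estimate holds was counted on some computed cases of the class; for further cases it may hold less often.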